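The bonds to be made and broken in this step stand in `O=[CH:4][N:7](O)N[CH:6]=[O:2]>>O=[CH:4][O:2][C@@H:6]1N[N:7]1O`: N7-C6 forms, C4-O2 forms and N7-C4 breaks. By its class are meant the steps of two public data sets, computed anew, that share its pattern of bonds formed, broken and changed in order between the same elements. The reactant, `[O:2]=[CH:6]N[N:7](O)[CH:4]=O`, is built on a chain of two nitrogens, and each nitrogen carries a formyl group. N7 has three neighbours: C4, which is the carbon of one formyl group, a hydroxyl oxygen and the second nitrogen. That second nitrogen bears one hydrogen and C6, the carbon of the other formyl group. C4 bears one hydrogen and a doubly bonded oxygen that has no label, and that double bond stays as drawn on both sides of the arrow. C6 bears one hydrogen, and O2 is its doubly bonded oxygen. The hydroxyl group on N7 and the hydrogen on the second nitrogen also appear unchanged on both sides. No atom in either drawing carries a formal charge. The formyl group on N7 has to leave that nitrogen and end up on O2, the oxygen of the other formyl group. C6-O2 drops to a single bond. N7-C6 is the new bond that C6 takes on in its place. The reacting atoms N7, C4, O2 and C6 form a ring of four atoms at the saddle point. The product, `O=[CH:4][O:2][C@@H:6]1N[N:7]1O`, has a new three-membered ring made of C6, N7 and the second nitrogen, and a new formate ester whose singly bonded oxygen is O2. C6 now bears its hydrogen, O2 and both ring nitrogens, and N7 bears its hydroxyl group and the two other ring atoms. Both barriers are electronic energies in the gas phase, counted from the minimum at the reactant end of the path, on geometries from B3LYP-D3(BJ)/def2-SVP. 69.6 kcal/mol at B3LYP/def2-SVP, 69.2 kcal/mol at B3LYP-D3(BJ)/def2-SVP: this step's barrier moves by -0.4 kcal/mol between the two. Its class, 96 steps computed alike, has a median of -0.3 kcal/mol for that change, with eight of ten from -1.0 kcal/mol to +0.2 kcal/mol: this step lies inside that span. Between B3LYP/def2-SVP and B3LYP-D3(BJ)/def2-SVP the class's median move is small, -0.3 kcal/mol: on a next step of this class computed alike it is the allowance that counts: 0.7 kcal/mol around the barrier at B3LYP/def2-SVP with the median added, as in eight of ten or more of these steps. This step's own sum, 69.3 kcal/mol, misses its barrier at B3LYP-D3(BJ)/def2-SVP by 0.1 kcal/mol: within the allowance; with nothing added the two barriers lie 0.4 kcal/mol apart; this step is itself among the 96 steps counted.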